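Faced with `[nH]1c(=O)n(C[CH:4]=[CH2:1])c(cc1Nc1cc(c(C)cc1)CC)=O.C1CC(CCC1)[C:3]#[N+:2][O-:7]>>C([C@H:4]1[CH2:1][C:3](=[N:2][O:7]1)C1CCCCC1)n1c([nH]c(Nc2ccc(C)c(c2)CC)cc1=O)=O`, the forecaster thought of the nitrile oxide adding across the terminal alkene of the allyl group. In kind, the step is a cycloaddition of a nitrile oxide to a terminal alkene. The substrate carries that allyl group on a ring nitrogen of a uracil ring, between the two carbonyl carbons. A further ring carbon bears an amino nitrogen, which links to a benzene ring with an ethyl and a methyl group. C1 is the terminal alkene carbon and C4 is its neighbour, joined to the methylene group on the ring nitrogen. In the cyclohexyl nitrile oxide, C3 bears the cyclohexyl ring and is triple-bonded to N2, which bears a formal positive charge, and O7 on N2 bears a formal negative charge. From the drawn structures, C1-C3 forms, C4-O7 forms, C1-C4 turns into a single bond and C3-N2 turns into a double bond. The product contains a new five-membered ring.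

The forecaster reasoned that the methylene spacer would leave the alkene behaving like a simple alpha-olefin. It reasoned that the imide-like nitrogen would exert only a mild inductive pull. The cyclohexyl group was thought to neither accelerate the addition much nor hinder it severely. The forecaster expected a high-energy dipole and a strongly exothermic reaction to keep the intrinsic barrier in check. The forecaster argued that a barrier taken from bound partners would also include the lost association energy. It pictured the nitrile oxide oxygen attaching to the acidic ring or amine hydrogens, or stacking over the polar uracil ring. The forecaster judged those bound partners to gain more stabilisation than the transition state. The barrier should then stand above that of a simple alkene pair. At the transition state C1-C3 should be the shorter of the two contacts. The forecaster expected C4-O7 to be the longer because C4 would be the more hindered carbon and the oxygen end would form its bond later.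

The source of coordinates and energies is the neural network potential OrbMol v2. The potential approximates ωB97M-V with def2-TZVPD. Energies and geometries both carry a correction from a small network trained on like steps at the potential's target DFT level. The measure is gas-phase electronic energy, from the two partners' complex. This step has an 18.2 kcal/mol barrier. The blind guess of 16.0 kcal/mol for the barrier turned out 2.2 kcal/mol too low. The overall balance of the step is a -45.0 kcal/mol reaction energy, from one end of the path to the other. Bond orders (Wiberg) and charges come from GFN2-xTB. Of the bonds drawn in the reactants, the saddle point shows a C1-C4 bond order of 1.68 at the saddle, a C3-N2 bond order of 2.10 and an N2-O7 bond order of 1.38. For the bond joining the two carbons, the optimised product has C1-C3 at 1.51 Å in the path's last minimum. The saddle point itself has a C1-C3 bond order of 0.27 at the saddle with C1-C3 of length 2.17 Å at the saddle. The forecast of 2.22 Å for C1-C3 came out 0.05 Å too long. The carbon-oxygen bond appears in the optimised product as C4-O7 at 1.44 Å at the path's end. Its counterpart at the saddle point carries a C4-O7 bond order of 0.20 at the transition state and C4-O7 at 2.26 Å in the transition structure. The forecast of 2.40 Å for C4-O7 proved 0.14 Å too long. A single conformer and arrangement of the partners was followed, and a lower one is not ruled out.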